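At the reactant end of the path I have two partners and no bond between them. The reaction as drawn is `c1ccc([C:8]#[N+:7][S-:6])cc1.COB(OC)[CH:4]=[CH2:5]>>COB(OC)[C@H:4]1[C:8](c2ccccc2)=[N:7][S:6][CH2:5]1`. The step drawn here, read from left to right, is a 1,3-dipolar cycloaddition of a nitrile sulfide to an alkene.

I read the left side. C8 carries the phenyl ring and a triple bond to N7. N7 carries the positive formal charge. S6 carries the negative one and is bonded to N7 alone. I read the alkene. C4 carries the boron atom with its two methoxy groups. C5 is the methylene end. C4 and C5 are joined by a double bond.

Now the right side. C4 is bonded to C8 and C5 and still holds the boron atom. C8 keeps the phenyl ring and is double-bonded to N7. S6 is bonded to N7 and C5. The product holds a new five-membered ring. The boron atom and its methoxy groups stand outside it.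

That gives me my list. Two bonds form: C8-C4 and S6-C5. C4-C5 drops to a single bond. C8-N7 is drawn triple on the left and double on the right. I commit to that list and move on.

Before any number, I fix my terms: here the level is B3LYP-D3(BJ)/def2-SVP in the gas phase, energies are told in electronic energy and a barrier is measured from the complex of the two partners, save where something else is named. For bond changes, the bond orders are of Wiberg's kind, in the IAO basis.

Now I walk the path. Along the path the bonds change in one stage. Where does the transition state lie? The transition state comes at 41% of the stretch of the path in which the bonds change. How high is it? The calculation gives a barrier that comes to 9.2 kcal/mol in electronic energy above the complex of the two partners at B3LYP-D3(BJ)/def2-SVP in the gas phase. Beside it stands a barrier that comes to 11.5 kcal/mol in electronic energy above the complex of the two partners at ωB97M-V/def2-TZVP//B3LYP-D3(BJ)/def2-SVP in the gas phase. How far have C8-C4 and S6-C5 changed there? The two forming bonds have made 28% of their change in bond order at the transition state, on average: by that measure (under 40% early, over 60% late) it is early; where it lies on the way, in per cent of the stretch, is another measure.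

I stay with C8-C4 and S6-C5 and move on along the path. Once 50% of the stretch of the path in which the bonds change lies behind, the electronic energy at B3LYP-D3(BJ)/def2-SVP in the gas phase has come to 8.5 kcal/mol above the complex of the two partners; C8-C4 measures 2.20 Å (bond order 0.37), S6-C5 measures 2.58 Å (0.39).

Now I look at C8-C4 and S6-C5 once more. Once 99% of that stretch lies behind, the energy has come to -26.3 kcal/mol; C8-C4 measures 1.59 Å (bond order 0.94), S6-C5 measures 2.05 Å (0.90).

At 99% of that stretch the path is not yet at its end: the energy there lies 9.8 kcal/mol above the minimum at the product end of the path. The computed step carries a -36.1 kcal/mol reaction energy in electronic energy between the minima at the two ends of the path at B3LYP-D3(BJ)/def2-SVP in the gas phase. For steps of this kind the more reliable ωB97M-V/def2-TZVP puts the reaction energy about 10 kcal/mol lower than B3LYP-D3(BJ)/def2-SVP does, which would make it about -46 kcal/mol for this step.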